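`[H]/[O+:7]=[C-:1]\[CH:6]1C(O)=CC[C:3]1=O`

What has to be made and what has to be broken? One bond, C1-C3, forms, and one bond, C3-C6, breaks. That is the whole of the change in connectivity among the heavy atoms, and it is worth checking against the structures before any number is asked for.

The reactant is `[H]/[O+:7]=[C-:1]\[CH:6]1C(O)=CC[C:3]1=O`. C6 is a ring carbon of a five-membered ring. It carries, outside the ring, the carbon C1, and C1 in turn carries the oxygen O7 with its hydrogen. As drawn, C1 bears a formal negative charge and O7 a formal positive one. C3 is the ring carbonyl carbon, and it is the direct neighbour of C6. The product is `O=[C:3]1CC=C(O)[CH:6]=[C:1]1[OH:7]`. There C1 stands inside the ring, between C6 and C3, so the ring now counts six atoms. The carbonyl carbon has moved from C6 to C1, and the formal charges are gone. In the drawing C1-C6 rises to a double bond. In the drawing C1-O7 drops to a single bond. The three atoms C1, C3 and C6 make up the three-membered ring of reacting atoms at the transition state.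

The structures leave several things open. Where do the atoms stand at the start of the stretch in which the bonds change, and what is the energy there? Where on that stretch does the transition state lie, and how high is it? Does the breaking of the old bond keep pace with the making of the new one? None of this can be read from a drawing, and a few conventions must be fixed. On energies: unless something else is named, an energy here is an electronic energy at B3LYP-D3(BJ)/def2-SVP in the gas phase, and a barrier is counted from the minimum at the reactant end of the path. On bonding: by bond order is meant the Wiberg bond order in the IAO basis.

Begin at the reactant end, with the gap between C1 and C3 and the state of the old ring bond. The calculation gives this much: 2% into the stretch of the path in which the bonds change, the electronic energy at B3LYP-D3(BJ)/def2-SVP in the gas phase stands at 8.6 kcal/mol above the minimum at the reactant end of the path; C1-C3 is 2.28 Å long (bond order 0.06), C3-C6 is 1.57 Å long (0.86).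

The next thing to know is the position of the summit. According to the calculation, the transition state lies at 39% of the stretch of the path in which the bonds change. Its height comes out as a barrier of 17.7 kcal/mol in electronic energy above the minimum at the reactant end of the path at B3LYP-D3(BJ)/def2-SVP in the gas phase. A sceptic asks what a second method makes of the same geometries, and that calculation gives a barrier of 16.9 kcal/mol in electronic energy above the minimum at the reactant end of the path at ωB97M-V/def2-TZVP//B3LYP-D3(BJ)/def2-SVP in the gas phase.

Beyond the summit, look again at the same two distances, and at the energy against the starting minimum. In the calculation, 75% into the stretch of the path in which the bonds change, the electronic energy at B3LYP-D3(BJ)/def2-SVP in the gas phase stands at -4.5 kcal/mol above the minimum at the reactant end of the path; C1-C3 is 1.60 Å long (bond order 0.87), C3-C6 is 2.04 Å long (0.18).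

One question remains, that of the order of the two events. How do the two changes relate along the path? The calculation finds that along the path C3-C6 and C1-C3 change together.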